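`C[N+:3](=[CH2:7])[CH-:4]/[CH:5]=[C:2](/c1c(F)c(F)c(F)c(F)c1F)[CH3:9]`

H9-C7 forms in the step `C[N+:3](=[CH2:7])[CH-:4]/[CH:5]=[C:2](/c1c(F)c(F)c(F)c(F)c1F)[CH3:9]>>C[N:3]([CH3:7])/[CH:4]=[CH:5]\[C:2](c1c(F)c(F)c(F)c(F)c1F)=[CH2:9]`. H9-C9 breaks in the same step. As drawn, from left to right, this step is a [1,6] shift of hydrogen from a methyl group, cis to the dipole on the far carbon of the vinyl group, to the methylene end of a vinyl azomethine ylide, giving an N-methyl-1-aminodiene.

The structures show what surrounds these atoms. In the reactant, N3 bears the formal positive charge, carries a methyl group and is double-bonded to the methylene carbon C7. N3 is also bonded to C4, which bears the formal negative charge. C4 is bonded to C5, and C5 is double-bonded to C2. C2 carries the pentafluorophenyl group and the methyl carbon C9, and H9 is one of the three hydrogens on C9. The rest of the drawn change runs along this chain: C9-C2 rises to a double bond, C2-C5 drops to a single bond, C5-C4 rises to a double bond and N3-C7 drops to a single bond. In the product, C7 has become a second methyl group on nitrogen.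

Several questions are open. Where does H9 stand between C9 and C7 at the transition state? Which of its two bonds has come further? What charge does H9 carry in transit? How high is the barrier, and where does the step end?

The hydrogen starts with H9-C9 at 1.12 Å at the reactant end of the path and ends with H9-C7 at 1.11 Å at the product end of the path. Between these two ends, the optimised saddle point has H9-C7 at 1.50 Å and H9-C9 at 1.29 Å at the transition state. By bond order is meant the Wiberg bond order in the IAO basis, by charge the IAO charge, at B3LYP-D3(BJ)/def2-SVP. The saddle point has an H9-C7 bond order of 0.37 at the transition state and an H9-C9 bond order of 0.57. H9-C7 has covered 35% of the way to its product bond order, and H9-C9 has covered 36% of the way to its product bond order. At the transition state, H9-C9 and H9-C7 are about equally far along, with a synchronicity of 0.98 at the transition state.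

The chain takes part as well. Next to C9, the saddle point has a C9-C2 bond order of 1.26 at the transition state and a C2-C5 bond order of 1.39. At the nitrogen end stand a C5-C4 bond order of 1.45 and an N3-C7 bond order of 1.24. Along the path the bonds change in one stage.

Where, then, does this saddle point lie between reactant and product? On average the two forming and breaking bonds stand at 36% of their change in bond order at the transition state, and this is an early transition state.

As for the charge in transit, the calculation places 0.13 e on H9 at the reactant end of the path and 0.13 e on H9 at the transition state. The carbon that H9 leaves has -0.39 e on C9 at the reactant end of the path and -0.36 e on C9 at the transition state. The carbon that receives it has -0.30 e on C7 at the reactant end of the path and -0.28 e on C7 at the transition state.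

The energies remain. The level is M06-2X/def2-TZVP//B3LYP-D3(BJ)/def2-SVP in the gas phase, the energies are given in electronic energy and a barrier is counted from the reactant at its lowest located minimum, unless something else is named. The climb to the saddle point comes out as a barrier of 9.6 kcal/mol above the reactant at its lowest located minimum, in electronic energy at M06-2X/def2-TZVP//B3LYP-D3(BJ)/def2-SVP in the gas phase. The step ends with a -19.3 kcal/mol reaction energy between the reactant and the product, each at its lowest located minimum, in electronic energy at M06-2X/def2-TZVP//B3LYP-D3(BJ)/def2-SVP in the gas phase.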